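Let us put the reactant on the board and just look at it: `[H]/N=C1/C[C@H:6]2[CH-:3][N@@+:1]12C`. N1 is a quaternary nitrogen with a positive formal charge, and it is bonded to both C3 and C6. C3 and C6 are bonded to one another as well, so these three atoms close a three-membered ring. C3 carries a hydrogen and the negative formal charge. N1 also bears a methyl group and is joined to the carbon of the imine, which in turn is linked through a methylene to C6. That gives a four-membered ring fused to the small one along N1-C6.

Now the product, `[H]/N=C1/C[CH:6]=[CH:3][N:1]1C`. The formal charges are gone. N1-C6 breaks. C3-C6 rises to a double bond. What was two fused small rings is now a single five-membered ring that holds N1, C3, C6, the methylene and the imine carbon. The reacting atoms are just N1, C3 and C6.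

How high is the climb for opening that bond? Before we look at our own saddle point, we ask what related reactions tell us. What makes them one group?

The class is defined by the bonds that break and change their bond order (N1-C6 breaks, and C3-C6 and N1-C3 change their bond order), by one reactant molecule and by the RGD1 data set, computed anew at B3LYP-D3(BJ)/def2-SVP; nothing else is shared by rule. The numbers of the class are counted over 33 of the reactions of this class from the RGD1 data set that we have computed anew, drawn by lot, each with a path of our own that joins its two ends.

We need a convention for energies before we write one down: unless something else is named, an energy here is an electronic energy at ωB97M-V/def2-TZVP on geometries from B3LYP-D3(BJ)/def2-SVP in the gas phase, and a barrier is counted from the minimum at the reactant end of the path. With that settled, the collection has a median barrier of the class of 10.2 kcal/mol in electronic energy above the minimum at the reactant end of the path. Toward its upper end we find a 90th-percentile barrier of the class of 16.2 kcal/mol. The median is our anchor; it is not this reaction's barrier.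

What does the card then say for our case? Here the class card's estimate of 10.2 kcal/mol for the barrier in electronic energy above the minimum at the reactant end of the path at ωB97M-V/def2-TZVP//B3LYP-D3(BJ)/def2-SVP in the gas phase, made without this reaction, came out 0.7 kcal/mol too high. How good is such a card when it is tested on itself? Its own test returns a mean absolute error of 2.7 kcal/mol for the card's own estimate of the barrier in electronic energy (the median of the other members), each member left out in turn, and for 61% of the members the left-out estimate lies within two kcal/mol of the calculated barrier.

Now this reaction's own calculation. The path over the saddle point has a barrier of 9.5 kcal/mol in electronic energy above the minimum at the reactant end of the path at ωB97M-V/def2-TZVP//B3LYP-D3(BJ)/def2-SVP in the gas phase. From one end of the path to the other, we obtain a reaction energy of -89.4 kcal/mol in electronic energy between the minima at the two ends of the path at ωB97M-V/def2-TZVP//B3LYP-D3(BJ)/def2-SVP in the gas phase. As for where the saddle point lies on that path, this is an early transition state.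

That leaves the geometry. How far apart are N1 and C6 when the system passes over the top? Across the collection we have a median N1-C6 length of 1.83 Å at the transition states of the class, framed by a 10th-percentile N1-C6 length of 1.73 Å and a 90th-percentile N1-C6 length of 1.93 Å. For the length in our case, the class card's estimate of 1.84 Å for N1-C6 at the transition state, made without this reaction, came out 0.07 Å too long. The optimised saddle point of this reaction itself has N1-C6 at 1.77 Å at the transition state.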